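The structures as drawn, `Fc1cccc(/[CH:4]=[CH:7]\[CH2:1][N:5]=[N+:2]=[N-:3])c1>>Fc1cccc([C@@H:4]([N:3]=[N+:2]=[N-:5])[CH:7]=[CH2:1])c1`, put an azide group on the methylene carbon C1, bonded through N5, and a benzene ring with a fluorine meta to the chain on C4. Between these two carbons stands C7, doubly bonded to C4 in the reactant. The product keeps the same ring on C4, and that carbon now also carries the azide group, bonded through N3, the nitrogen that was the far end of the azide in the reactant. C7 and C1 form a terminal vinyl group there. Reading the two sides against each other, N3-C4 forms and N5-C1 breaks. In the same step C1-C7 rises to a double bond and C7-C4 drops to a single bond. Reactant and product are isomers, and the ring with its fluorine stands outside the set of bonds that change.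

As drawn, from left to right, this step is a [3,3]-sigmatropic shift of an allylic azide (Winstein rearrangement).

The saddle point of this step and the minima on both sides were optimised at B3LYP-D3(BJ)/def2-SVP. Four other levels were then applied to those geometries as single points. How high is the barrier at each level? How far does each of the other levels stand from the level of the geometries? And what energy separates the two ends of the step at each of them?

The setting, unless another is named: electronic energy, B3LYP-D3(BJ)/def2-SVP, the gas phase; a barrier is measured from the reactant at its lowest located minimum. Begin with the three levels that keep the basis set of the geometries' level and differ from it in the treatment of the electrons. Set against B3LYP-D3(BJ)/def2-SVP, B3LYP/def2-SVP//B3LYP-D3(BJ)/def2-SVP raises the barrier, counted from the reactant at its lowest located minimum, by 2.8 kcal/mol, both in electronic energy in the gas phase. With a different functional in place, set against B3LYP-D3(BJ)/def2-SVP, PBE0-D3(BJ)/def2-SVP//B3LYP-D3(BJ)/def2-SVP raises the barrier, counted from the reactant at its lowest located minimum, by 3.4 kcal/mol, both in electronic energy in the gas phase. One further functional belongs to this group. Set against B3LYP-D3(BJ)/def2-SVP, ωB97X-D/def2-SVP//B3LYP-D3(BJ)/def2-SVP raises the barrier, counted from the reactant at its lowest located minimum, by 6.4 kcal/mol, both in electronic energy in the gas phase. The remaining level works the other way round, keeping the functional of the geometries' level and changing the basis set. Set against B3LYP-D3(BJ)/def2-SVP, B3LYP-D3(BJ)/def2-TZVP//B3LYP-D3(BJ)/def2-SVP lowers the barrier, counted from the reactant at its lowest located minimum, by 2.5 kcal/mol, both in electronic energy in the gas phase.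

Now the barriers themselves, in the same order, starting from the reference for these shifts. For that reference the calculation gives a barrier of 26.6 kcal/mol in electronic energy above the reactant at its lowest located minimum at B3LYP-D3(BJ)/def2-SVP in the gas phase. Next comes a barrier of 29.4 kcal/mol in electronic energy above the reactant at its lowest located minimum at B3LYP/def2-SVP//B3LYP-D3(BJ)/def2-SVP in the gas phase. The second functional brings a barrier of 30.0 kcal/mol in electronic energy above the reactant at its lowest located minimum at PBE0-D3(BJ)/def2-SVP//B3LYP-D3(BJ)/def2-SVP in the gas phase. The third brings a barrier of 33.0 kcal/mol in electronic energy above the reactant at its lowest located minimum at ωB97X-D/def2-SVP//B3LYP-D3(BJ)/def2-SVP in the gas phase. The change of basis set closes the series with a barrier of 24.1 kcal/mol in electronic energy above the reactant at its lowest located minimum at B3LYP-D3(BJ)/def2-TZVP//B3LYP-D3(BJ)/def2-SVP in the gas phase.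

There remain the two ends of the step, the allylic azide with its azide group on C1 and its isomer with the azide group on C4. What lies between them? The reference level has a reaction energy in electronic energy between the reactant and the product, each at its lowest located minimum at B3LYP-D3(BJ)/def2-SVP in the gas phase that comes to 2.7 kcal/mol. Next comes a reaction energy in electronic energy between the reactant and the product, each at its lowest located minimum at B3LYP/def2-SVP//B3LYP-D3(BJ)/def2-SVP in the gas phase that comes to 2.9 kcal/mol. The second functional brings a reaction energy in electronic energy between the reactant and the product, each at its lowest located minimum at PBE0-D3(BJ)/def2-SVP//B3LYP-D3(BJ)/def2-SVP in the gas phase that comes to 2.5 kcal/mol. The third brings a reaction energy in electronic energy between the reactant and the product, each at its lowest located minimum at ωB97X-D/def2-SVP//B3LYP-D3(BJ)/def2-SVP in the gas phase that comes to 1.8 kcal/mol. The change of basis set closes this series with a reaction energy in electronic energy between the reactant and the product, each at its lowest located minimum at B3LYP-D3(BJ)/def2-TZVP//B3LYP-D3(BJ)/def2-SVP in the gas phase that comes to 2.2 kcal/mol.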